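`C=C[N:8]=[N+:4]=[N-:6].C[C:1](C1CC1)=[CH2:2]`

What does the group on C1 of the alkene do to the barrier when this azide adds across it?

Good question, and the place to begin is the drawing. Take the cyclopropyl member: `C=C[N:8]=[N+:4]=[N-:6].C[C:1](C1CC1)=[CH2:2]>>C=C[N:8]1[N:4]=[N:6][C@@:1](C)(C2CC2)[CH2:2]1`. On the alkene, C1 carries a methyl group and the cyclopropyl ring, and C2 is a plain methylene end. On the azide, N8 carries the vinyl group, N4 stands in the middle and N6 is the free terminus. That azide, `C=CN=[N+]=[N-]`, stands in all six members, and every alkene keeps the methyl group on C1.

Two bonds form in every member: N8-C2 and N6-C1. C2-C1 and N8-N4 drop to single bonds, and the reacting atoms form a ring of five atoms at the transition state.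

What differs is the second group on C1, which sits directly on a reacting atom. Three members attach it through carbon: cyclopropyl, methoxymethyl and isopropyl. In the methoxymethyl alkene, `[CH2:2]=[C:1](C)COC`, one carbon stands between the oxygen and C1. Two members attach it through oxygen, methoxy and ethoxy, as in `C=C(C)OC`. The methylsulfonyl member attaches it through sulfur, as in `C=C(C)S(C)(=O)=O`, and that sulfur bears two oxygens and a methyl group.

Now, what might one have said before any calculation? The forecaster mistook N6 for the nucleophilic end, which in an azide is the substituted nitrogen, N8. From that premise it reasoned that bonding N6 to C1 would suit a C1 made electron-poor and work against a C1 made electron-rich. The methylsulfonyl group, it argued, should withdraw density from C1, and that member should have the lowest barrier, though this argument mistakes C1 for the electrophilic carbon, which in a vinyl sulfone is the far one, C2. The forecaster thought that the methoxy and ethoxy groups would push density onto C2 and that both members would stand at the top. Ethoxy should lie above methoxy as the slightly stronger donor. The carbon groups should fall in between, in the order cyclopropyl, methoxymethyl, isopropyl. Cyclopropyl was expected to conjugate with the developing bond at C1. Methoxymethyl should pull weakly, and isopropyl should act as a weak donor.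

Let us turn to the calculation, and start with one quantity for each member. The charges are IAO charges and the bond orders are of Wiberg's kind, in the IAO basis, at B3LYP-D3(BJ)/def2-SVP. Going through the members in turn, the calculation places 0.04 e on C1 at the reactant end of the path for the cyclopropyl member, 0.01 e on C1 at the reactant end of the path for the methoxymethyl member and 0.22 e on C1 at the reactant end of the path for the ethoxy member. Next stand 0.03 e on C1 at the reactant end of the path for the isopropyl member and 0.21 e on C1 at the reactant end of the path for the methoxy member. The sulfur-bearing alkene carries -0.19 e on C1 at the reactant end of the path for the methylsulfonyl member. By these charges, the guess that the methylsulfonyl group would withdraw density from C1 does not hold.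

Set those six charges beside the barriers. For the energies from here on, unless the sentence names something else, read every energy as electronic energy at ωB97M-V/def2-TZVP on geometries from B3LYP-D3(BJ)/def2-SVP in the gas phase and every barrier as measured from the separated molecules. Across the series the barrier in electronic energy above the separated molecules at ωB97M-V/def2-TZVP//B3LYP-D3(BJ)/def2-SVP in the gas phase goes up as the charge on C1 at the reactant end of the path goes up. A line through the 6 members gives the barrier in electronic energy above the separated molecules at ωB97M-V/def2-TZVP//B3LYP-D3(BJ)/def2-SVP in the gas phase a slope of 20.6 kcal/mol per e against the charge on C1 at the reactant end of the path, with r squared 0.87 and a scatter of 1.1 kcal/mol. The methylsulfonyl alkene serves as the test of that line: a line against the charge on C1 at the reactant end of the path that was fitted without the methylsulfonyl member puts the barrier in electronic energy above the separated molecules at ωB97M-V/def2-TZVP//B3LYP-D3(BJ)/def2-SVP in the gas phase of that member at 15.1 kcal/mol, which came out 3.9 kcal/mol too low.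

As to the sequence of all six barriers, the blind forecast that the barriers would rise in the order the methylsulfonyl member, the cyclopropyl member, the methoxymethyl member, the isopropyl member, the methoxy member and the ethoxy member does not hold: in rising order of the barrier in electronic energy above the separated molecules at ωB97M-V/def2-TZVP//B3LYP-D3(BJ)/def2-SVP in the gas phase: the methylsulfonyl member, 19.0 kcal/mol; the isopropyl member, 21.1 kcal/mol, and the methoxymethyl member, 21.2 kcal/mol, and the cyclopropyl member, 21.7 kcal/mol, about the same; the ethoxy member, 25.9 kcal/mol; the methoxy member, 27.7 kcal/mol.

Where on the path do these saddle points stand? The transition state is early in all six members. At C1, the forming bond gives a further comparison: in rising order of the length of N6-C1 at the transition state: the cyclopropyl member, 2.15 Å, and the ethoxy member, 2.15 Å, and the isopropyl member, 2.15 Å, and the methoxymethyl member, 2.15 Å, about the same; the methoxy member, 2.20 Å, and the methylsulfonyl member, 2.22 Å, about the same.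

One more quantity remains, the energy of the whole step. In rising order of the reaction energy in electronic energy between the separate, relaxed molecules of the two sides at ωB97M-V/def2-TZVP//B3LYP-D3(BJ)/def2-SVP in the gas phase: the isopropyl member, -35.3 kcal/mol, and the methoxymethyl member, -35.2 kcal/mol, and the cyclopropyl member, -34.9 kcal/mol, and the methylsulfonyl member, -34.7 kcal/mol, about the same; the methoxy member, -30.8 kcal/mol, and the ethoxy member, -30.4 kcal/mol, about the same.

Does the reaction energy go along with the barrier here?

Among the six members, in every pair that differs in both, the lower barrier in electronic energy above the separated molecules at ωB97M-V/def2-TZVP//B3LYP-D3(BJ)/def2-SVP in the gas phase goes with the lower reaction energy between the separate, relaxed molecules of the two sides; in four further pairs the barrier differs though the reaction energy does not.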